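`c1ccc(O[c:8]2[n:9][n:1][cH:3][n:2][n:11]2)cc1.[CH:5]#[CH:6]>>c1ccc(O[C@:8]23[N:9]=[N:1][C@H:3]([N:2]=[N:11]2)[CH:6]=[CH:5]3)cc1`

`CC(=O)N(C)[c:8]1[n:9][n:1][cH:3][n:2][n:11]1.[CH:5]#[CH:6]>>CC(=O)N(C)[C@:8]12[N:9]=[N:1][C@H:3]([N:2]=[N:11]1)[CH:6]=[CH:5]2`

The pair shown is made of two reactions of a single class: each time, from left to right as drawn, a Diels-Alder reaction of an azine with an alkyne.

Same in both: the left-hand side holds acetylene and a six-membered ring of four nitrogens and two carbons. The labels run alike in the two reactions. C8 and C3 are the ring carbons, C3 carries a hydrogen, N9 and N11 flank C8, N1 and N2 flank C3, and C5 and C6 are the acetylene carbons. The right-hand side of each is one bridged bicycle, with C8 and C3 as bridgeheads, joined through N9 and N1, through N11 and N2, and through C5 and C6.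

Two bonds are new on the right: C8-C5 and C3-C6. No link between two atoms is gone. Inside the ring, C8-N9, C8-N11, N1-C3 and N2-C3 each drop to a single bond, and N9-N1 and N11-N2 each rise to a double bond. C5-C6 is a triple bond on the left-hand side and a double bond on the right-hand side.

The one change between the reactions is the group on C8. In the phenoxy member it is a phenyl ring joined through oxygen. In the acetyl(methyl)amino member it is a nitrogen carrying a methyl and an acetyl group, joined through that nitrogen. On both sides the group sits directly on C8, an atom whose bonds change: on the left a ring carbon, on the right a bridgehead also bonded to C5.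

Lower means further towards the negative; at 1.0 kcal/mol or less apart, two reaction energies are too close to call; the structures of reactants and products were optimised once, at B3LYP-D3(BJ)/def2-SVP, and both levels use them; one definition serves both members: right-hand side less left-hand side, taken between the separate, relaxed molecules of the two sides; gas phase and electronic energy are common to the four reaction energies.

At B3LYP-D3(BJ)/def2-SVP the phenoxy member shows a reaction energy of -39.6 kcal/mol, the acetyl(methyl)amino member one of -35.6 kcal/mol: a difference of 4.0 kcal/mol, and the phenoxy member lies lower.

For the reaction energy at B3LYP-D3(BJ)/def2-TZVP the calculation returns -34.2 kcal/mol for the phenoxy member and -31.8 kcal/mol for the acetyl(methyl)amino member; the two differ by 2.4 kcal/mol, with the phenoxy member the lower.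

Subtracting the phenoxy member's reaction energy from the acetyl(methyl)amino member's gives the energy of a formal exchange: the acetyl(methyl)amino member's reaction forwards, the phenoxy member's backwards.

The phenoxy member's reaction energy shifts by +5.4 kcal/mol between B3LYP-D3(BJ)/def2-SVP and B3LYP-D3(BJ)/def2-TZVP; the acetyl(methyl)amino member's shifts by +3.8 kcal/mol; the difference between the two changes by 1.6 kcal/mol, from +4.0 kcal/mol to +2.4 kcal/mol.

For this class the count runs over 100 pairs, which draw on 84 reactions: signs aside, the median is 4.9 kcal/mol for a reaction energy's shift and 0.6 kcal/mol for a difference's change, and 1.0 kcal/mol bounds the change in eight pairs out of ten; a lower member can be named at B3LYP-D3(BJ)/def2-SVP in 82 pairs: at B3LYP-D3(BJ)/def2-TZVP the same member is lower in 77, the other in none, and the call is too close in 5; this pair was itself counted for the class.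

If a further pair from the class is to be judged, carry the difference at B3LYP-D3(BJ)/def2-SVP over unchanged; eight times out of ten the difference at B3LYP-D3(BJ)/def2-TZVP lies within 1.0 kcal/mol of that; of the 82 ranked pairs the ranking survives in 77; single reaction energies are shifted at least twice as much, 4.9 kcal/mol against 0.6 kcal/mol in the median; the accuracy of either level is not what these counts test.

In this pair the difference changes by 1.6 kcal/mol, outside the rule's 1.0 kcal/mol; the ranking is the same both times: the phenoxy member lies lower at B3LYP-D3(BJ)/def2-SVP and at B3LYP-D3(BJ)/def2-TZVP.

How often such an estimate holds was counted on some computed cases of the class; for further cases it may hold less often.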